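Start with the two partners as drawn. The furan `Br[c:4]1[cH:3][cH:9][cH:6]o1` carries bromine on C4, the ring carbon next to oxygen; at the other side of the oxygen, C6 bears only hydrogen. Between them run C3 and C9. The alkene `C/[CH:2]=[CH:8]\C#N` has a methyl group on C2 and a cyano group on C8. In the product `C[C@H:2]1[C@@H:8](C#N)[C@:4]2(Br)[CH:3]=[CH:9][C@H:6]1O2` two new bonds are drawn: C4-C8 forms, joining the bromine-bearing carbon to the cyano-bearing carbon, and C6-C2 forms, joining the unsubstituted furan end to the methyl-bearing carbon. C8-C2 drops to a single bond, and C3-C9 rises to a double bond in the bicyclic product, with the oxygen left as the bridge from C4 to C6. At the saddle point the reacting atoms form a ring of six atoms, and the approach is exo.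

What does a synthetic chemist want from this? How high is the climb, and what does the product give back? And how much does the answer depend on the level named beside it? A word on conventions comes before any number: energies are given in electronic energy at B3LYP-D3(BJ)/def2-SVP in the gas phase, unless something else is named, and a barrier is counted from the separated molecules.

On its own geometry level the cycloaddition has a barrier in electronic energy above the separated molecules at B3LYP-D3(BJ)/def2-SVP in the gas phase that comes to 19.0 kcal/mol. For the return on the product side the calculation finds a reaction energy in electronic energy between the separate, relaxed molecules of the two sides at B3LYP-D3(BJ)/def2-SVP in the gas phase that comes to -6.8 kcal/mol.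

The other levels are single points on those same optimised structures. Keeping the name of the method and changing the basis set, the computed result is a barrier in electronic energy above the separated molecules at B3LYP-D3(BJ)/6-31G(d)//B3LYP-D3(BJ)/def2-SVP in the gas phase that comes to 18.2 kcal/mol. Set against the starting value, going from B3LYP-D3(BJ)/def2-SVP to B3LYP-D3(BJ)/6-31G(d)//B3LYP-D3(BJ)/def2-SVP, in electronic energy in the gas phase, moves the barrier, counted from the separated molecules, by 0.7 kcal/mol, which counts as about the same. The product side here shows a reaction energy in electronic energy between the separate, relaxed molecules of the two sides at B3LYP-D3(BJ)/6-31G(d)//B3LYP-D3(BJ)/def2-SVP in the gas phase that comes to -9.1 kcal/mol.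

Next in the same family comes a barrier in electronic energy above the separated molecules at B3LYP-D3(BJ)/def2-TZVP//B3LYP-D3(BJ)/def2-SVP in the gas phase that comes to 22.4 kcal/mol. Here going from B3LYP-D3(BJ)/def2-SVP to B3LYP-D3(BJ)/def2-TZVP//B3LYP-D3(BJ)/def2-SVP, in electronic energy in the gas phase, raises the barrier, counted from the separated molecules, by 3.5 kcal/mol. With it goes a reaction energy in electronic energy between the separate, relaxed molecules of the two sides at B3LYP-D3(BJ)/def2-TZVP//B3LYP-D3(BJ)/def2-SVP in the gas phase that comes to -2.5 kcal/mol.

Two further levels remain. One of them yields a barrier in electronic energy above the separated molecules at ωB97X-D/def2-TZVP//B3LYP-D3(BJ)/def2-SVP in the gas phase that comes to 25.1 kcal/mol, and going from B3LYP-D3(BJ)/def2-SVP to ωB97X-D/def2-TZVP//B3LYP-D3(BJ)/def2-SVP, in electronic energy in the gas phase, raises the barrier, counted from the separated molecules, by 6.2 kcal/mol. Its product side has a reaction energy in electronic energy between the separate, relaxed molecules of the two sides at ωB97X-D/def2-TZVP//B3LYP-D3(BJ)/def2-SVP in the gas phase that comes to -8.3 kcal/mol. The other returns a barrier in electronic energy above the separated molecules at ωB97M-V/def2-TZVP//B3LYP-D3(BJ)/def2-SVP in the gas phase that comes to 22.7 kcal/mol, paired with a reaction energy in electronic energy between the separate, relaxed molecules of the two sides at ωB97M-V/def2-TZVP//B3LYP-D3(BJ)/def2-SVP in the gas phase that comes to -12.5 kcal/mol. For this final entry, going from B3LYP-D3(BJ)/def2-SVP to ωB97M-V/def2-TZVP//B3LYP-D3(BJ)/def2-SVP, in electronic energy in the gas phase, raises the barrier, counted from the separated molecules, by 3.8 kcal/mol.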